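The bonds at issue in `COC(=O)[C:6]1=[C:8](OC)[CH2:7][S:9](=O)(=O)[CH2:4]1>>COC(=O)[C:6]([C:8](OC)=[CH2:7])=[CH2:4].O=[S:9]=O` are C7-S9 and C4-S9, and both break; the drawing joins no pair of atoms that stood apart in the reactant. The reactant is a five-membered ring of four carbon atoms and one sulfur atom. S9 is bonded to the methylene carbons C4 and C7 and carries two doubly bonded oxygen atoms. C7 is joined to C8, C4 is joined to C6, and C8 and C6 share the ring's carbon-carbon double bond. A methoxycarbonyl group stands on C6 and a methoxy group on C8, with C6 next to C4 and C8 next to C7. C4 and C7 each carry two hydrogen atoms and no other substituent. Once its two bonds to carbon are gone, S9 departs with both of its oxygen atoms as sulfur dioxide, and the ring is open. The remaining carbon chain is a diene: C7-C8 rises to a double bond, C4-C6 rises to a double bond, and C8-C6 drops to a single bond, which leaves C4 and C7 as methylene ends. A card (the numbers of one class's reactions, counted together) of this reaction's class rests on 34 reactions that we have computed ourselves; each is, as drawn, a cheletropic loss of sulfur dioxide from a 3-sulfolene to a diene; they all start from a 3,4-disubstituted 3-sulfolene with a chloro, methoxy, methoxycarbonyl or trifluoromethyl group on a double-bond carbon of the ring; their size: 9 to 13 non-hydrogen atoms in all. Among the card's reactions the group on the other double-bond carbon changes. At ωB97M-V/def2-TZVP//B3LYP-D3(BJ)/def2-SVP in the gas phase, all energies are electronic; a barrier counts from the minimum at the reactant end of the path. On the card the middle eight tenths of the barriers run from 30.8 kcal/mol to 35.3 kcal/mol, around a median of 33.9 kcal/mol. For a member left out, the estimate by the others' median lies 1.7 kcal/mol from its calculated barrier on the mean; it comes within two kcal/mol for 68% of the members. The estimate for this reaction is 34.0 kcal/mol: the median of the members beside it. This reaction's calculated barrier is 33.6 kcal/mol. Among the card's barriers this one lies inside the span that holds eight of ten. By 0.4 kcal/mol the estimate is too high: a miss smaller than the card's mean error, 1.7 kcal/mol. Of the two breaking bonds the card counts, in each reaction, the shorter and the longer; at the saddle point, in eight of ten of the card's reactions the shorter breaking bond (C7-S9 here) measures between 2.07 Å and 2.23 Å; the card's estimate is 2.20 Å, the calculated length 2.14 Å; in eight of ten of the card's reactions the longer breaking bond (C4-S9 here) measures between 2.36 Å and 2.42 Å; the card's estimate is 2.40 Å, the calculated length 2.42 Å.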